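Notes to self on this carbene, starting from the drawing: `CC(C)O[CH2:4][C:9][O:7]C>>CC(C)O/[CH:4]=[CH:9]/[O:7]C`. On the left, C9 is the carbene carbon. It has two neighbours: O7 of a methoxy group, and C4. C4 is a carbon with two hydrogens, one of them H4, and it also carries the oxygen of an isopropoxy group. So each of the two reacting carbons has an oxygen on it. On the right, the former H4 sits on C9, each carbon keeps its oxygen group, and the two carbons are joined by a double bond.

Bookkeeping from the drawing: H4-C9 forms, H4-C4 breaks, and C4-C9 rises to a double bond. As drawn, from left to right, this step is a 1,2-shift of hydrogen in a singlet carbene.

The saddle point and the minima on both sides were optimised at B3LYP-D3(BJ)/def2-SVP. The other two levels in these notes are single points on those structures. That leaves three things to pin down. How high is the barrier to moving H4 across? How far does that number differ from level to level? And what does the reaction energy come to at each one?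

Convention, for later me: unless the sentence names something else, read every energy as electronic energy at B3LYP-D3(BJ)/def2-SVP in the gas phase and every barrier as measured from the reactant at its lowest located minimum.

Moving H4 from C4 to C9 meets a barrier of 16.6 kcal/mol in electronic energy above the reactant at its lowest located minimum at B3LYP-D3(BJ)/def2-SVP in the gas phase. Keeping the structures, the first single point brings a barrier of 14.1 kcal/mol in electronic energy above the reactant at its lowest located minimum at PBE0-D3(BJ)/def2-SVP//B3LYP-D3(BJ)/def2-SVP in the gas phase. The second single point, with the basis set changed as well, brings a barrier of 14.5 kcal/mol in electronic energy above the reactant at its lowest located minimum at PBE0-D3(BJ)/def2-TZVP//B3LYP-D3(BJ)/def2-SVP in the gas phase.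

Now the other end of the path, the product against the carbene. On the optimised structures the step has a reaction energy that comes to -50.5 kcal/mol in electronic energy between the reactant and the product, each at its lowest located minimum at B3LYP-D3(BJ)/def2-SVP in the gas phase. The first single point gives a reaction energy that comes to -52.1 kcal/mol in electronic energy between the reactant and the product, each at its lowest located minimum at PBE0-D3(BJ)/def2-SVP//B3LYP-D3(BJ)/def2-SVP in the gas phase. The second one gives a reaction energy that comes to -50.6 kcal/mol in electronic energy between the reactant and the product, each at its lowest located minimum at PBE0-D3(BJ)/def2-TZVP//B3LYP-D3(BJ)/def2-SVP in the gas phase.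

Last, the barrier differences against the level of the optimised structures, taken in the same order as above. Going from B3LYP-D3(BJ)/def2-SVP to PBE0-D3(BJ)/def2-SVP//B3LYP-D3(BJ)/def2-SVP, in electronic energy in the gas phase, lowers the barrier, counted from the reactant at its lowest located minimum, by 2.5 kcal/mol. For the second single point, going from B3LYP-D3(BJ)/def2-SVP to PBE0-D3(BJ)/def2-TZVP//B3LYP-D3(BJ)/def2-SVP, in electronic energy in the gas phase, lowers the barrier, counted from the reactant at its lowest located minimum, by 2.1 kcal/mol.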